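Bonds that change in `C1CC([CH2:3][CH2:4][O:9][CH:5]=[O:6])C1>>[OH:6][CH:5]=[O:9].C1CC([CH:3]=[CH2:4])C1`: H3-O6 forms, H3-C3 breaks and C4-O9 breaks. The step drawn here, read from left to right, is an ester pyrolysis (syn elimination of an acid from a carboxylic or carbonic ester). On the left stands one molecule, the formate ester `C1CC([CH2:3][CH2:4][O:9][CH:5]=[O:6])C1`. Its formyl carbon C5 carries one hydrogen, the carbonyl oxygen O6 and the ester oxygen O9. O9 is joined to C4, a methylene carbon bonded to C3, and C3 is a methylene carbon carrying H3 and the four-membered carbon ring. On the right stand two molecules, formic acid `[OH:6][CH:5]=[O:9]` and vinylcyclobutane `C1CC([CH:3]=[CH2:4])C1`. New on the product side is H3-O6: H3 passes from C3 to O6, the hydroxyl oxygen of the acid. C4-O9 is gone, and H3-C3 with it. C3-C4 rises to a double bond in the alkene. In the acid, O9-C5 rises to a double bond and C5-O6 drops to a single bond. The energies are electronic, in the gas phase; the two levels differ in how the energy is computed, not in the structures: the geometries are those of B3LYP-D3(BJ)/def2-SVP; reaction energies are differences between the separate, relaxed molecules of the two sides. This step's reaction energy is 20.5 kcal/mol at B3LYP-D3(BJ)/def2-SVP and 17.3 kcal/mol at ωB97M-V/def2-TZVP; the shift is -3.2 kcal/mol. Over 220 counted steps of this class, the median shift is -2.0 kcal/mol, with eight of ten between -3.3 kcal/mol and -0.9 kcal/mol; this step is among those counted and lies inside that span. With a further step of this class in hand, take 2.0 kcal/mol off the value at B3LYP-D3(BJ)/def2-SVP, and the result estimates that step's reaction energy at ωB97M-V/def2-TZVP, usually to within 1.3 kcal/mol, that span's farthest reach from its median; what the margin covers is the shift's spread among the counted steps, not the error of either level. Worked on this step, 20.5 kcal/mol less 2.0 kcal/mol makes 18.5 kcal/mol, where ωB97M-V/def2-TZVP gives 17.3 kcal/mol, 1.2 kcal/mol away, inside the margin.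

How often such an estimate holds was counted on some computed cases of the class; for further cases it may hold less often.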